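`Fc1cc(F)cc([C@:7]23O[C@H:1]([CH:6]=[CH:8]2)[C:4](C(F)(F)F)=[C:5]3C(F)(F)F)c1`

A difluorophenyl group, with its two fluorine atoms meta to the point of attachment, sits on C7, a hydrogen sits on C1, and a trifluoromethyl group sits on each of C4 and C5, as the reaction shows: `Fc1cc(F)cc([C@:7]23O[C@H:1]([CH:6]=[CH:8]2)[C:4](C(F)(F)F)=[C:5]3C(F)(F)F)c1>>Fc1cc(F)cc(-[c:7]2o[cH:1][cH:6][cH:8]2)c1.FC(F)(F)[C:4]#[C:5]C(F)(F)F`. The step drawn here, read from left to right, is a retro-Diels-Alder loss of an alkyne from a 7-oxanorbornadiene to a furan. The reactant is bicyclic. C7 and C1 are its bridgehead atoms, and three bridges join them: the oxygen atom, the two-carbon bridge of C8 and C6, which carries one hydrogen on each carbon, and the two-carbon bridge of C5 and C4, which carries the two trifluoromethyl groups. C7 bears the oxygen, the aryl carbon, C8 and C5, and holds no hydrogen. C1 bears the oxygen, C6, C4 and its hydrogen. The carbon atoms C7, C8, C6, C1, C4 and C5 make up a six-membered ring, and the oxygen bridge spans it to define two five-membered rings, one containing C8 and C6, the other containing C5 and C4. Two bonds break: C7-C5 and C1-C4, the single bonds that tie the substituted bridge to the bridgeheads. C4-C5 is a double bond in the reactant and a triple bond in the product alkyne, whose two carbons each bear one trifluoromethyl group. In the five-membered ring that contains C8 and C6, C8-C6 drops to a single bond, while C7-C8 and C6-C1 each rise to a double bond. That ring is the new furan, with the difluorophenyl group on C7, next to the oxygen, and one hydrogen on each of C1, C6 and C8. Both barriers are electronic energies in the gas phase, counted from the reactant at its lowest located minimum, on geometries from B3LYP-D3(BJ)/def2-SVP. At B3LYP-D3(BJ)/def2-SVP this step's barrier is 28.8 kcal/mol, at B3LYP-D3(BJ)/def2-TZVP 26.4 kcal/mol: a move by -2.4 kcal/mol. In its class, 153 steps computed alike, the same change comes to -1.6 kcal/mol in the median and to between -2.4 kcal/mol and -1.2 kcal/mol in eight of ten: this step lies at the lower edge of that span. The barrier at B3LYP-D3(BJ)/def2-SVP with the class's median added came within 0.8 kcal/mol of the barrier at B3LYP-D3(BJ)/def2-TZVP in eight of ten or more of these steps: allow for as much on a next step of the class. This step's own sum, 27.2 kcal/mol, misses its barrier at B3LYP-D3(BJ)/def2-TZVP by 0.8 kcal/mol: within the allowance. On the same geometries the more reliable ωB97M-V/def2-TZVP gives this step a barrier of 35.9 kcal/mol.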